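`c12c(ccc(n1)O)cc(OCCCNC(=O)[N:4](C1CC1)[C@@H:7]1[CH2:8][CH2:5][CH2:6][C@@H:3]([OH:2])[CH2:1]1)cc2`

Start with the groups beside the ring: C7 carries the urea nitrogen N4, which also bears a cyclopropyl ring, and C3 carries the hydroxyl oxygen O2. From the urea's other nitrogen, a chain runs through an ether oxygen to a hydroxyquinoline. Here is the whole molecule: `c12c(ccc(n1)O)cc(OCCCNC(=O)[N:4](C1CC1)[C@@H:7]1[CH2:8][CH2:5][CH2:6][C@@H:3]([OH:2])[CH2:1]1)cc2`

Your eye belongs on the carbon ring C7-C8-C5-C6-C3-C1. What kind of motion is this? The motion is a cyclohexane ring passing out of its chair. How do the two groups stand at the start? In the chair, N4 on C7 is equatorial and O2 on C3 is axial. Where does the ring go? A chair lies at the start and a twist-boat at the end. Where do the numbers in this account come from? The geometries and energies were taken from OrbMol v2 (a neural network potential).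

The forecaster, seeing only the drawing, began from the parent cyclohexane and its familiar energies for the top of the climb and for the twist-boat. The substituents were judged to shift those values only a little. The hydroxyl's mild contacts with ring hydrogens on the same face eased as the ring twisted, which lifted the start and trimmed both barrier and end point. The group on N4 was thought to stay pseudo-equatorial if the twist was chosen well, though its contacts with the hydrogens on C1 and C8 might resist the eclipsing near the top. The main extra factor was an internal hydrogen bond in the gas phase between O2 and the urea carbonyl oxygen, awkward in the starting chair but possible in the twisted form, and this would steady the end point. The long tail was set aside as a spectator. The forecaster therefore committed to a barrier a little under the parent's and an uphill end point also a little under the parent's.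

Now turn to the calculation. The potential mimics ωB97M-V in def2-TZVPD. How does the ring's shape change along the path? The total pucker of the ring goes from 0.58 Å in the chair to 0.60 Å at the saddle point and to 0.79 Å in the twist-boat. Gas-phase electronic energy is meant, measured from the first minimum. How steep is the climb? The path crosses a barrier of 9.8 kcal/mol. The path started from a single initial conformer. How did the forecast do on that climb? For the barrier the guess was 10.2 kcal/mol, 0.4 kcal/mol too high. And where does the path stop? The step ends 5.2 kcal/mol above its start. How did the forecast do there? The guess for the end minus the start, 4.5 kcal/mol, came out 0.7 kcal/mol too low. From the end point, the ring faces a barrier of 4.6 kcal/mol for the way back. What remains outside this path? The inverted chair lies beyond this step and was left out. A chair with an axial group need not be the lower of the ring's two chairs.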